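The drawn structures come first: `[CH:3](/c1cc(Cl)ccc1OCc1nc(c(nc1C)C)C)=[CH:7]\C(OCC)=O.[cH:9]1o[cH:2][cH:4][cH:1]1>>[C@@H:7]1(C(=O)OCC)[C@H:3]([C@@H:2]2[CH:4]=[CH:1][C@H:9]1O2)c1c(ccc(c1)Cl)OCc1c(C)nc(C)c(n1)C`. On the left stands the substrate, whose alkene carbons are C7 and C3. C7 carries the ester group and C3 carries the aryl ring. Beside it stands the furan, where C2 and C9 are the two carbons bonded to the ring oxygen, and C4 and C1 join them on the other side of the ring. The bonds that form are C3-C2 and C7-C9. In the product, the oxygen bridges C2 and C9, C7-C3 is a single bond and C4-C1 is a double bond.

The drawing shows a Diels-Alder reaction.

How high should the barrier be? The forecaster saw the drawings, the changing bonds, the method and the questions, but no number. The forecaster reasoned that the furan would have to give up the stabilisation of its ring at the transition state. It expected the ester group to lower the acceptor orbital of the alkene. It also expected the conjugation between the aryl ring and the double bond to be lost. The forecaster reasoned that the ether oxygen on the aryl ring would reduce the electrophilicity of the alkene further. It assumed that part of the contact between the two partners would be lost at the transition state. The forecaster concluded that all of these costs would add to the barrier.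

How long should the two new bonds be at the transition state? The forecaster reasoned that polarisation by the ester group would make C3 the electrophilic end. It expected the furan carbon C2 to attack C3 first. Negative charge should then build at C7 beside the ester group. The aryl group at C3 should oppose this imbalance somewhat through its donation. The forecaster concluded that C3-C2 would be the shorter of the two, and it concluded that C7-C9 would be the longer.

What height does the calculation find? The neural network potential OrbMol v2 yielded energies and geometries. The potential mimics ωB97M-V with def2-TZVPD. Energies and geometries both carry a correction from a small network taught on similar steps at the potential's target DFT level. The measure is gas-phase electronic energy, from the partners' complex. For this step, the calculation returns a barrier that comes to 28.2 kcal/mol. The blind guess of 27.0 kcal/mol for the barrier lies 1.2 kcal/mol under the calculated value. The start is one located arrangement of the partners, in one conformer, which need not be the lowest.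

What lies on the product side? The two sides differ by an energy change of -2.9 kcal/mol between the two end minima.

How far have the bonds changed at the transition state? GFN2-xTB yielded the Wiberg bond orders and the charges. Between the two partners, the optimised structure shows a bond order of 0.39 for C3-C2 at the saddle point and a bond order of 0.36 for C7-C9. The bond between the alkene carbons shows a bond order of 1.38 for C7-C3. The carbon framework of the furan shows a bond order of 1.30 for C2-C4, a bond order of 1.56 for C4-C1 and a bond order of 1.29 for C1-C9.

And the distances? The finished bonds in the product serve as the yardstick, with a C3-C2 distance of 1.57 Å at the end of the path and C7-C9 measuring 1.55 Å in the path's last minimum. The saddle point has C3-C2 at 2.08 Å. The guess of 2.10 Å for C3-C2 is 0.02 Å longer than the calculated value. The other new bond appears with C7-C9 at 2.11 Å in the transition structure. The guess of 2.30 Å for C7-C9 is 0.19 Å longer than the calculated value. The carbonyl group on the alkene lies under the diene (endo), and the other approach is not told here.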